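Which groups sit on the reacting atoms? The drawing settles that: `[CH:9]#[N+:7][S-:8].c1cc([C:2]2=[CH:1]CCC2)ccn1>>c1cc([C@@:2]23CCC[C@@H:1]2[S:8][N:7]=[CH:9]3)ccn1`. C2 carries a pyridine ring, and C1 carries one hydrogen. The alkene partner holds a five-membered ring of carbon atoms. In the other partner, C9 carries one hydrogen and is bound to N7, which bears S8. C9-C2 and S8-C1 are the new bonds, C2-C1 drops to a single bond, and C9-N7 drops from a triple to a double bond. The step drawn here, read from left to right, is a 1,3-dipolar cycloaddition of a nitrile sulfide to an alkene.

What should the structures alone suggest about the barrier? The forecaster reasoned that a weakly bound dipole with a small frontier gap should react readily with an ordinary alkene. It thought the pyridine ring on C2 would pull electron density out of the alkene. Against that, C9 would have to approach C2 and build a quaternary centre there, and the pyridine ring would have to twist out of conjugation. The forecaster expected a barrier set by the balance of these effects. And the energy of the whole step? It reasoned that two weak pi bonds would be traded for two sigma bonds and a carbon-nitrogen double bond. It expected the new ring to cost little and the unstable dipole to add to the energy released.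

A number means nothing until its terms are stated. The level is ωB97M-V/def2-TZVP//B3LYP-D3(BJ)/def2-SVP in the gas phase and the energies are given in electronic energy, unless something else is named; a barrier is counted from the separated molecules. How high is the saddle point, then? The calculation gives a 6.9 kcal/mol barrier in electronic energy above the separated molecules at ωB97M-V/def2-TZVP//B3LYP-D3(BJ)/def2-SVP in the gas phase. The blind forecast of 12.0 kcal/mol for the barrier in electronic energy above the separated molecules at ωB97M-V/def2-TZVP//B3LYP-D3(BJ)/def2-SVP in the gas phase was 5.1 kcal/mol too high.

Is that bare electronic energy the whole answer? Zero-point energy is the vibrational energy that a molecule keeps even in its lowest vibrational state. Counting it brings an 8.2 kcal/mol barrier in electronic energy with zero-point energy above the separated molecules at ωB97M-V/def2-TZVP//B3LYP-D3(BJ)/def2-SVP in the gas phase. Enthalpy brings a 7.3 kcal/mol barrier in enthalpy above the separated molecules at ωB97M-V/def2-TZVP//B3LYP-D3(BJ)/def2-SVP in the gas phase. Free energy is the next question, and the harmonic treatment brings a 19.8 kcal/mol barrier in free energy (harmonic, 1 atm) above the separated molecules at ωB97M-V/def2-TZVP//B3LYP-D3(BJ)/def2-SVP in the gas phase. The low modes are a further choice, which yields a 20.1 kcal/mol barrier in free energy (low modes after Grimme, 1 atm) above the separated molecules at ωB97M-V/def2-TZVP//B3LYP-D3(BJ)/def2-SVP in the gas phase. The standard state is another choice, and it yields a 17.9 kcal/mol barrier in free energy (harmonic, 1 M) above the separated molecules at ωB97M-V/def2-TZVP//B3LYP-D3(BJ)/def2-SVP in the gas phase. Both choices at once yield an 18.2 kcal/mol barrier in free energy (low modes after Grimme, 1 M) above the separated molecules at ωB97M-V/def2-TZVP//B3LYP-D3(BJ)/def2-SVP in the gas phase.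

What does the method contribute? With the saddle point and the minima on both sides kept as optimised at B3LYP-D3(BJ)/def2-SVP, the barrier in electronic energy above the separated molecules in the gas phase comes to 2.7 kcal/mol at B3LYP-D3(BJ)/def2-SVP, 5.3 kcal/mol at B3LYP-D3(BJ)/def2-TZVP, 6.2 kcal/mol at M06-2X/6-311+G(d,p), 9.3 kcal/mol at ωB97X-D/def2-TZVP and 6.9 kcal/mol at ωB97M-V/def2-TZVP. Keeping the functional, in electronic energy in the gas phase, the change from B3LYP-D3(BJ)/def2-SVP to B3LYP-D3(BJ)/def2-TZVP//B3LYP-D3(BJ)/def2-SVP raises the barrier, counted from the separated molecules, by 2.7 kcal/mol. Changing functional and basis set, in electronic energy in the gas phase, the change from B3LYP-D3(BJ)/def2-SVP to M06-2X/6-311+G(d,p)//B3LYP-D3(BJ)/def2-SVP raises the barrier, counted from the separated molecules, by 3.6 kcal/mol. A second such change gives a further case: in electronic energy in the gas phase, the change from B3LYP-D3(BJ)/def2-SVP to ωB97X-D/def2-TZVP//B3LYP-D3(BJ)/def2-SVP raises the barrier, counted from the separated molecules, by 6.6 kcal/mol.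

And a surrounding medium? Going from the gas phase to a conductor-like polarizable continuum model of toluene at B3LYP-D3(BJ)/def2-SVP, in electronic energy, raises the barrier, counted from the separated molecules, by 1.4 kcal/mol, and going from the gas phase to the SMD (solvation model based on density) continuum model of toluene at B3LYP-D3(BJ)/def2-SVP, in electronic energy, raises the barrier, counted from the separated molecules, by 2.4 kcal/mol. With the second solvent, going from the gas phase to a conductor-like polarizable continuum model of acetonitrile at B3LYP-D3(BJ)/def2-SVP, in electronic energy, raises the barrier, counted from the separated molecules, by 2.8 kcal/mol, and going from the gas phase to the SMD (solvation model based on density) continuum model of acetonitrile at B3LYP-D3(BJ)/def2-SVP, in electronic energy, raises the barrier, counted from the separated molecules, by 3.1 kcal/mol.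

Where does the step lead? The path shows a reaction energy in electronic energy between the minima at the two ends of the path at ωB97M-V/def2-TZVP//B3LYP-D3(BJ)/def2-SVP in the gas phase that comes to -44.3 kcal/mol. The geometry's own level shows a reaction energy in electronic energy between the minima at the two ends of the path at B3LYP-D3(BJ)/def2-SVP in the gas phase that comes to -34.8 kcal/mol. The step has a reaction energy in electronic energy between the separate, relaxed molecules of the two sides at ωB97M-V/def2-TZVP//B3LYP-D3(BJ)/def2-SVP in the gas phase that comes to -51.6 kcal/mol. The blind forecast of -50.0 kcal/mol for the reaction energy in electronic energy between the separate, relaxed molecules of the two sides at ωB97M-V/def2-TZVP//B3LYP-D3(BJ)/def2-SVP in the gas phase was 1.6 kcal/mol too high, which counts as a hit.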